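`C[C:1](=[O:7])[N:5](C)[SiH2:4]CC#N`

Si4-O7 forms in the reaction `C[C:1](=[O:7])[N:5](C)[SiH2:4]CC#N>>C/[C:1]([O:7][SiH2:4]CC#N)=[N:5]\C`. In the same step, Si4-N5 breaks. As drawn, from left to right, this step is a 1,3-shift of a silyl group from nitrogen to oxygen. The reactant `C[C:1](=[O:7])[N:5](C)[SiH2:4]CC#N` is an amide: C1 carries a methyl group, a double bond to O7 and a single bond to N5. The nitrogen N5 bears three groups, namely C1, a methyl group and the silyl group. The silicon Si4 in turn holds two hydrogen atoms and a cyanomethyl group, in which a methylene carbon stands between silicon and the cyano group. The product `C/[N:5]=[C:1](\C)[O:7][SiH2:4]CC#N` is a silyl imidate. In it C1 still carries its methyl group, N5 still carries its methyl group, and Si4 still holds its two hydrogen atoms and the cyanomethyl group, while the silyl group now stands on O7. Read from left to right, the arrow takes Si4 from one end of the chain N5, C1, O7 to the other end. Both N5 and O7 are bonded to C1 on each side of the arrow, and the bonding inside this chain changes in the same step: C1-O7 drops to a single bond, and N5-C1 rises to a double bond. Four bonds change in all: one forms, one breaks, and two change their order. Counted by neighbours, O7 goes from one to two, N5 goes from three to two, and C1 has three on each side. Both structures are neutral open chains, with no formal charge on any atom and no ring. Next to the reacting atoms stand a methyl group on C1, a methyl group on N5, and on Si4 the two hydrogen atoms and the methylene carbon of the cyanomethyl group. These groups, and the cyano group at the end of the chain on silicon, lie outside the bonds that change.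
How far a bond has come means the share that it has made of its change in Wiberg bond order between the path's two ends; energies are electronic, at B3LYP-D3(BJ)/def2-SVP, in the gas phase, counted from the minimum at the reactant end of the path. 12.2 kcal/mol is the barrier, +6.5 kcal/mol the reaction energy. At the saddle point Si4-O7 measures 1.88 Å (bond order 0.50) and Si4-N5 measures 2.02 Å (bond order 0.46). On the mean the two forming and breaking bonds have come 56% of their way at the saddle point; the 46 steps of its class computed alike show a median of 51%, eight of ten between 48% and 55%: this step lies at the upper edge of that span. Up to a reaction energy of +9.2 kcal/mol, their median, these steps make up the less uphill half, with saddle points at a median of 49%; the other half at 53%: in this class the bonds have come less far at the saddle points of the less uphill steps; this step is of the less uphill half. Three classes, computed alike and ordered by their median reaction energies, each with that median and, behind it, the median of how far the bonds have come at its saddle points: 165 steps of the kind a Curtius rearrangement: -47.7 kcal/mol, 35%; 657 steps of the kind a 1,3-dipolar cycloaddition of a diazo compound to an alkene: -23.3 kcal/mol, 34%; this step's own class, 46 steps: +9.2 kcal/mol, 51%. At the more reliable ωB97M-V/def2-TZVP the median reaction energy for the Curtius rearrangement would be about -56 kcal/mol in place of -47.7 kcal/mol. At ωB97M-V/def2-TZVP the median reaction energy for the 1,3-dipolar cycloaddition of a diazo compound to an alkene would be about -31 kcal/mol in place of -23.3 kcal/mol.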